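The forecaster could see the drawn structures, the list of bonds that change and the method that was to be used. It could see no energy, no distance and no bond order from the calculation.

The starting material is `C[C:7]1([CH2:2][NH2:1])[N:9]=[N:8]1`, a three-membered ring made of one carbon and two doubly bonded nitrogens. The ring carbon C7 carries a methyl group and an aminomethyl group. In the labelled form, `C[C:7]1([CH2:2][NH2:1])[N:9]=[N:8]1>>C[C:7]1=[N:9][NH:8]1.[NH:1]=[CH2:2]`, the hydrogen H1 leaves the amine nitrogen N1 and ends up on the ring nitrogen N8. That means N1-H1 breaks and N8-H1 forms. The link between ring and side chain, C7-C2, breaks, N1-C2 becomes a double bond, and the side chain departs as the small imine `C=N`. What stays is the ring `CC1=NN1`, now with its double bond between carbon and nitrogen and with a hydrogen on the other nitrogen.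

The forecaster pictured all of this as a single cyclic shift of electrons. The forecaster reasoned that the methyl group would be a spectator. It thought the rearranged ring should be a poorer arrangement than the starting ring, so the step should cost energy. The forecaster concluded that the transition state would therefore look like the products. It expected the carbon-carbon bond to be stretched well beyond a normal single bond there, and it expected the new bond from nitrogen to hydrogen to be a short partial bond already. For the barrier, the forecaster argued that breaking a strong single bond in a cyclic transition state should be costly in itself, and that the unfavourable change of the ring would add to the cost.

Now to the calculation, geometry before energy. The reacting atoms form a ring of five atoms at the saddle point, and the path runs in one stage. The calculation starts from a C7-C2 distance of 1.53 Å at the reactant end of the path and an N1-H1 distance of 1.02 Å. At the top it gives 1.13 Å for N8-H1 and 1.53 Å for N1-H1 and 2.04 Å for C7-C2 at the transition state. The hydrogen finishes with an N8-H1 distance of 1.03 Å at the product end of the path.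

How far has each bond gone? A word on definitions: the charges are IAO charges and the bond orders are of Wiberg's kind, in the IAO basis, at B3LYP-D3(BJ)/def2-SVP. By that count, N8-H1 has made 78% of its change in bond order at the transition state, and C7-C2 has made 57% of its change in bond order. Across the set, the three forming and breaking bonds have made 71% of their change in bond order on average.

For the energies, the level is ωB97M-V/def2-TZVP//B3LYP-D3(BJ)/def2-SVP in the gas phase and the energies are given in electronic energy, unless something else is named; a barrier is counted from the minimum at the reactant end of the path. The calculation gives a reaction energy of 36.0 kcal/mol in electronic energy between the minima at the two ends of the path at ωB97M-V/def2-TZVP//B3LYP-D3(BJ)/def2-SVP in the gas phase. The climb comes out as a barrier of 69.6 kcal/mol in electronic energy above the minimum at the reactant end of the path at ωB97M-V/def2-TZVP//B3LYP-D3(BJ)/def2-SVP in the gas phase.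

That leaves the guesses, one at a time. On the place of the saddle point along the path, the blind forecast that the transition state would be late holds: this is a late transition state. On the bond between ring and side chain, the blind forecast of 2.10 Å for C7-C2 at the transition state came out 0.06 Å too long, which counts as a hit. On the hydrogen's new bond, the forecast of 1.30 Å for N8-H1 came out 0.17 Å too long. On the height of the climb, the blind forecast of 47.0 kcal/mol for the barrier in electronic energy above the minimum at the reactant end of the path at ωB97M-V/def2-TZVP//B3LYP-D3(BJ)/def2-SVP in the gas phase came out 22.6 kcal/mol too low.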